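The groups on and next to the reacting atoms can be read off the drawing `CC[N-:3]/[N+:7](C)=[N:4]/C.N#CC[C:5]#[CH:8]>>CC[N:3]1[N:7](C)[N:4](C)[CH:8]=[C:5]1CC#N`.

As drawn, from left to right, this step is a 1,3-dipolar cycloaddition of an azimine to an alkyne.

In the azimine `CC[N-:3]/[N+:7](C)=[N:4]/C`, three nitrogens form a chain. The terminal N3 carries the formal negative charge and an ethyl group; the central N7 carries the formal positive charge and a methyl group; the other terminal atom, N4, carries a methyl group and is joined to N7 by the double bond. In the alkyne `[CH:8]#[C:5]CC#N`, C8 is the terminal carbon and bears a hydrogen, while C5 bears a cyanomethyl group, whose methylene carbon links the triple bond to the cyano group. Two bonds form: N4-C8 joins the methyl-bearing end of the chain to the hydrogen-bearing alkyne carbon, and N3-C5 joins the ethyl-bearing end to the carbon with the cyanomethyl group. N4-N7 drops to a single bond, and C8-C5, triple in the alkyne, is double in the product `CC[N:3]1[C:5](CC#N)=[CH:8][N:4](C)[N:7]1C`. That product is a five-membered ring of N3, N7, N4, C8 and C5 and carries no formal charge as drawn.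

The structures are the gas-phase ones throughout, and a solvent model is laid on them in single-point calculations; a barrier is counted from the separated molecules; one level serves throughout, B3LYP-D3(BJ)/def2-SVP, and the energies are electronic. In a conductor-like polarizable continuum model of acetonitrile this step's barrier is 14.8 kcal/mol; in the SMD (solvation model based on density) continuum model of acetonitrile it is 14.3 kcal/mol, a shift of -0.5 kcal/mol with the change of model. Taking the 418 counted steps of the class together, the shift of the barrier has -1.0 kcal/mol as its median and -1.5 kcal/mol to -0.5 kcal/mol as the span of eight in ten; this step belongs to those counted and lies at the upper edge of that span. Turning to a further step of this class, the estimate of the barrier in the SMD model of acetonitrile is the value in the conductor-like model of acetonitrile less 1.0 kcal/mol; that estimate has a margin of 0.5 kcal/mol (so far does the span reach from its median); the margin speaks of the shift alone and leaves open whether either model is right. Taking this step as the case, 14.8 kcal/mol less 1.0 kcal/mol is 13.8 kcal/mol, and the calculation in the SMD model of acetonitrile has 14.3 kcal/mol, so that 0.5 kcal/mol lies between the two, inside the margin; the barrier in the conductor-like model of acetonitrile, left as it is, lies just as far from the value computed in the SMD model of acetonitrile, 0.5 kcal/mol.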